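`C/[C:6]([C:7](=[OH+])[CH:9]=[CH2:5])=[CH:2]\c1ccccc1`

A phenyl group sits on C2 and a methyl group on C6 in the reaction `C/[C:6]([C:7](=[OH+])[CH:9]=[CH2:5])=[CH:2]\c1ccccc1>>C[C:6]1=[C:7](O)[CH+:9][CH2:5][C@@H:2]1c1ccccc1`. As drawn, from left to right, this step is a Nazarov cyclisation.

The reactant is an open-chain cation, a protonated ketone with the positive formal charge drawn on the oxygen and C7 as its carbonyl carbon. Read along the chain, the five carbons run C2, C6, C7, C9, C5, with C7 in the middle and the oxygen on it. Two unsaturated arms leave C7. One is a vinyl group: C9 bears one hydrogen and is doubly bonded to C5, a terminal methylene end with no other substituent. The other arm begins at C6, which holds the methyl group and is doubly bonded to C2, and C2 bears the phenyl group and one hydrogen. The two ends of the chain are therefore C5 and C2, one unsubstituted and the other carrying the aromatic ring.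

C5-C2 is the one bond that forms, and no bond breaks. C5-C9 drops to a single bond. C6-C2 drops to a single bond. Reactant and product hold the same atoms and the same overall charge, so the step is an isomerisation.

What is new in the product is a five-membered carbocycle. Its one ring double bond joins C6 and C7, C7 now bears a hydroxyl group, the positive formal charge stands on C9, and C2 is a stereocentre of defined configuration.

Gas phase, electronic energies, barriers from the reactant at its lowest located minimum; the geometries come from B3LYP-D3(BJ)/def2-SVP. At B3LYP/def2-SVP this step's barrier is 18.6 kcal/mol, at B3LYP-D3(BJ)/def2-SVP 17.0 kcal/mol: a move by -1.6 kcal/mol. The 130 steps of its class computed alike show -1.5 kcal/mol in the median for that change, eight of ten between -2.3 kcal/mol and -0.6 kcal/mol: this step lies inside that span. The barrier at B3LYP/def2-SVP with the class's median added came within 0.9 kcal/mol of the barrier at B3LYP-D3(BJ)/def2-SVP in eight of ten or more of these steps: allow for as much on a next step of the class. For this step the sum is 17.1 kcal/mol and the barrier at B3LYP-D3(BJ)/def2-SVP 17.0 kcal/mol: 0.1 kcal/mol apart, within the allowance; taken as it is, the barrier at B3LYP/def2-SVP misses that at B3LYP-D3(BJ)/def2-SVP by 1.6 kcal/mol; this step is itself among the 130 steps counted.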